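`C[C:6]1(O)[CH2:1][C:9](=O)[C:4]1(C)C`

On the drawn four-membered ring, C6 carries a hydroxyl group and a methyl group, C4 beside it carries two methyl groups, C9 is the ketone carbon, and C1 is a methylene between C6 and C9: `C[C:6]1(O)[CH2:1][C:9](=O)[C:4]1(C)C>>C[C:6](O)=[C:4](C)C.O=[C:9]=[CH2:1]`. The steps classed with this one are steps that start from one molecule, taken from two public data sets and computed anew; they share one pattern of bonds with it: two carbon-carbon bonds break and two carbon-carbon single bonds become double bonds. The class takes in which changing bonds share an atom and leaves out all else in a structure; in size the members go up to 10 non-hydrogen atoms. The starting material is a cyclobutanone, and its ring runs C6, C1, C9, C4 and back to C6. All four ring bonds change in this step. C6-C1 breaks and C4-C9 breaks, and these two bonds share no atom. C6-C4 rises to a double bond, and it shares C6 with C6-C1 and C4 with C4-C9. C1-C9 rises to a double bond, and it shares C1 with C6-C1 and C9 with C4-C9. At the saddle point these reacting atoms form a ring of four atoms. One molecule gives two. One product is an enol: C6 now bears the hydroxyl group, a methyl group and a double bond to C4, and C4 bears two methyl groups. The other is ketene: C9 now bears double bonds to oxygen and to C1, and C1 is a methylene end. On geometries from B3LYP-D3(BJ)/def2-SVP throughout: electronic energies in the gas phase, with barriers from the minimum at the reactant end of the path. From M06-2X/def2-TZVP to ωB97M-V/def2-TZVP this step's barrier goes from 41.0 kcal/mol to 42.8 kcal/mol: by +1.8 kcal/mol. Among the 67 steps of its class computed alike the median move is +2.1 kcal/mol; between -0.6 kcal/mol and +3.0 kcal/mol lie eight of ten: this step lies inside that span. The class's median move, +2.1 kcal/mol, is smaller than the allowance, so it is the allowance that counts; for a next step computed alike expect the barrier at ωB97M-V/def2-TZVP within 2.7 kcal/mol of its barrier at M06-2X/def2-TZVP plus the class's median: it held in eight of ten or more of these steps. Left as it stands, this step's 41.0 kcal/mol at M06-2X/def2-TZVP lies 1.8 kcal/mol from its barrier at ωB97M-V/def2-TZVP; with the median added the sum reads 43.1 kcal/mol and misses by 0.3 kcal/mol: within the allowance. This step belongs to the 67 steps counted.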